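`O=[c:9]1[o:1]cc[cH:5][cH:2]1`

The bonds of this step change within a ring of four atoms at the saddle point, made up of O1, C2, C5 and C9. The starting material is `O=c1cccco1`, written with labels as `O=[c:9]1[o:1]cc[cH:5][cH:2]1`: a six-membered ring in which the ring oxygen O1 is bonded to the carbonyl carbon C9, and C9 in turn to C2, which is the neighbour of C5. The product is `O=C1[C@H]2C=CO[C@@H]12`, with labels `O=[C:9]1[C@H:5]2C=C[O:1][C@H:2]21`. Reading one drawing against the other gives the list of changes. C9-O1 breaks, so the carbonyl carbon leaves the ring oxygen. C9-C5 forms, and O1-C2 forms. C9, C5 and C2 thereby make up a three-membered ring that carries the carbonyl group, and it shares the edge between C5 and C2 with a five-membered ring that holds O1 and the remaining double bond between two carbon atoms. In effect, the C9-O1 bond adds across the double bond between C5 and C2.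

The saddle point and the two minima that flank it were optimised at B3LYP-D3(BJ)/def2-SVP in the gas phase; every other level discussed below is a single point on those structures. Two questions are then open. How high does the saddle point stand above the reactant minimum? And by how many kilocalories per mole does that height move when the level is changed? On the convention of the energies: unless something else is named, an energy here is an electronic energy at B3LYP-D3(BJ)/def2-SVP in the gas phase, and a barrier is counted from the minimum at the reactant end of the path.

For the height, the calculation gives the following: with the saddle point and the minima on both sides kept as optimised at B3LYP-D3(BJ)/def2-SVP, the barrier in electronic energy above the minimum at the reactant end of the path in the gas phase comes to 92.9 kcal/mol at B3LYP/def2-SVP, 94.3 kcal/mol at M06-2X/def2-TZVP, 92.8 kcal/mol at ωB97M-V/def2-TZVP and 93.0 kcal/mol at B3LYP-D3(BJ)/def2-SVP.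

The reaction energy is a separate matter. At the level of the geometry the calculation gives a reaction energy of 61.4 kcal/mol in electronic energy between the minima at the two ends of the path at B3LYP-D3(BJ)/def2-SVP in the gas phase. The same functional taken alone yields a reaction energy of 61.0 kcal/mol in electronic energy between the minima at the two ends of the path at B3LYP/def2-SVP//B3LYP-D3(BJ)/def2-SVP in the gas phase. The next level gives a reaction energy of 56.4 kcal/mol in electronic energy between the minima at the two ends of the path at M06-2X/def2-TZVP//B3LYP-D3(BJ)/def2-SVP in the gas phase, and the final one a reaction energy of 56.3 kcal/mol in electronic energy between the minima at the two ends of the path at ωB97M-V/def2-TZVP//B3LYP-D3(BJ)/def2-SVP in the gas phase.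

There remain the shifts of the barrier against the level of the geometry, taken in the same order of levels. According to the calculation, going from B3LYP-D3(BJ)/def2-SVP to B3LYP/def2-SVP//B3LYP-D3(BJ)/def2-SVP, in electronic energy in the gas phase, moves the barrier, counted from the minimum at the reactant end of the path, by 0.2 kcal/mol, which counts as about the same. Next, going from B3LYP-D3(BJ)/def2-SVP to M06-2X/def2-TZVP//B3LYP-D3(BJ)/def2-SVP, in electronic energy in the gas phase, raises the barrier, counted from the minimum at the reactant end of the path, by 1.3 kcal/mol. Finally, going from B3LYP-D3(BJ)/def2-SVP to ωB97M-V/def2-TZVP//B3LYP-D3(BJ)/def2-SVP, in electronic energy in the gas phase, moves the barrier, counted from the minimum at the reactant end of the path, by 0.2 kcal/mol, which counts as about the same.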